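Let us start with the bonds that have to change in `C/[N:1]=[N+:2](\C)[N-:3]C(=O)CC#N.FC(F)(F)[C:7]#[CH:5]>>C[N:1]1[N:2](C)[N:3](C(=O)CC#N)[C:7](C(F)(F)F)=[CH:5]1`. N1-C5 and N3-C7 are the two new bonds, and the drawn structures show no bond lost outright. N1-N2 drops to a single bond. C5-C7 is a triple bond on the left and a double bond on the right. We mark the groups too: N1 and N2 each carry a methyl group, N3 carries the acyl chain that ends in the cyano group, C7 carries the trifluoromethyl group, and C5 keeps its hydrogen. N2 bears the formal plus charge as drawn, and N3 the formal minus.

As drawn, from left to right, this step is a 1,3-dipolar cycloaddition of an azimine to an alkyne.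

N1, N2, N3, C7 and C5 make up the product's ring, five atoms as drawn. At the saddle point the reacting atoms form a ring of five atoms. We have that saddle point and the minima on both sides optimised at B3LYP-D3(BJ)/def2-SVP, and every other level on our board is a single point on those geometries.

What stands open? How high is the barrier at the geometries' own level? What does each of the other levels give? How far does each one stand from the first number?

One convention for the board: barriers are counted from the separated molecules; unless something else is named they are given in electronic energy, in the gas phase, at B3LYP-D3(BJ)/def2-SVP. The calculation opens with a barrier in electronic energy above the separated molecules at B3LYP-D3(BJ)/def2-SVP in the gas phase that comes to 5.1 kcal/mol. The next line on the board holds a barrier in electronic energy above the separated molecules at B3LYP-D3(BJ)/6-31G(d)//B3LYP-D3(BJ)/def2-SVP in the gas phase that comes to 4.7 kcal/mol. Beneath it we write a barrier in electronic energy above the separated molecules at B3LYP-D3(BJ)/def2-TZVP//B3LYP-D3(BJ)/def2-SVP in the gas phase that comes to 10.3 kcal/mol. Then comes a barrier in electronic energy above the separated molecules at PBE0-D3(BJ)/def2-TZVP//B3LYP-D3(BJ)/def2-SVP in the gas phase that comes to 8.5 kcal/mol. The next entry is a barrier in electronic energy above the separated molecules at ωB97X-D/def2-TZVP//B3LYP-D3(BJ)/def2-SVP in the gas phase that comes to 13.1 kcal/mol. Our list closes with a barrier in electronic energy above the separated molecules at M06-2X/6-311+G(d,p)//B3LYP-D3(BJ)/def2-SVP in the gas phase that comes to 8.8 kcal/mol.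

Now the reaction energies, in the same sequence of names. We begin with a reaction energy in electronic energy between the separate, relaxed molecules of the two sides at B3LYP-D3(BJ)/def2-SVP in the gas phase that comes to -65.2 kcal/mol. Next we note a reaction energy in electronic energy between the separate, relaxed molecules of the two sides at B3LYP-D3(BJ)/6-31G(d)//B3LYP-D3(BJ)/def2-SVP in the gas phase that comes to -63.6 kcal/mol. The board then carries a reaction energy in electronic energy between the separate, relaxed molecules of the two sides at B3LYP-D3(BJ)/def2-TZVP//B3LYP-D3(BJ)/def2-SVP in the gas phase that comes to -55.0 kcal/mol. After that stands a reaction energy in electronic energy between the separate, relaxed molecules of the two sides at PBE0-D3(BJ)/def2-TZVP//B3LYP-D3(BJ)/def2-SVP in the gas phase that comes to -64.5 kcal/mol. We add a reaction energy in electronic energy between the separate, relaxed molecules of the two sides at ωB97X-D/def2-TZVP//B3LYP-D3(BJ)/def2-SVP in the gas phase that comes to -61.8 kcal/mol. The column ends with a reaction energy in electronic energy between the separate, relaxed molecules of the two sides at M06-2X/6-311+G(d,p)//B3LYP-D3(BJ)/def2-SVP in the gas phase that comes to -62.8 kcal/mol.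

Back to the barrier, then, and to the distance of each level from the geometries' own. For our first entry, in electronic energy in the gas phase, the change from B3LYP-D3(BJ)/def2-SVP to B3LYP-D3(BJ)/6-31G(d)//B3LYP-D3(BJ)/def2-SVP moves the barrier, counted from the separated molecules, by 0.4 kcal/mol, which counts as about the same. For the second, in electronic energy in the gas phase, the change from B3LYP-D3(BJ)/def2-SVP to B3LYP-D3(BJ)/def2-TZVP//B3LYP-D3(BJ)/def2-SVP raises the barrier, counted from the separated molecules, by 5.1 kcal/mol. For the third, in electronic energy in the gas phase, the change from B3LYP-D3(BJ)/def2-SVP to PBE0-D3(BJ)/def2-TZVP//B3LYP-D3(BJ)/def2-SVP raises the barrier, counted from the separated molecules, by 3.4 kcal/mol. For the fourth, in electronic energy in the gas phase, the change from B3LYP-D3(BJ)/def2-SVP to ωB97X-D/def2-TZVP//B3LYP-D3(BJ)/def2-SVP raises the barrier, counted from the separated molecules, by 8.0 kcal/mol. And for the fifth, in electronic energy in the gas phase, the change from B3LYP-D3(BJ)/def2-SVP to M06-2X/6-311+G(d,p)//B3LYP-D3(BJ)/def2-SVP raises the barrier, counted from the separated molecules, by 3.7 kcal/mol.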